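`COC(=O)[C:1]1=[C:8](c2ccccc2)[CH2:4][S:6](=O)(=O)[CH2:2]1`

Start with what stays the same in both reactions. Each begins from a five-membered ring of S6, C2, C1, C8 and C4, with a phenyl group on C8 and a double bond between C1 and C8. In each, C4-S6 and C2-S6 break and sulfur dioxide leaves. A diene remains: C4-C8 and C1-C2 rise to double bonds, and C8-C1 drops to a single bond.

What differs? One group, the one on C1. You have a methoxycarbonyl group in `COC(=O)[C:1]1=[C:8](c2ccccc2)[CH2:4][S:6](=O)(=O)[CH2:2]1` and an oxazol-2-yl group in `O=[S:6]1(=O)[CH2:4][C:8](c2ccccc2)=[C:1](c2ncco2)[CH2:2]1`. Where does that put the change? C1 neither gains nor loses a bond, yet both of its ring bonds to carbon change order. C2 is its direct neighbour, and C4 is reached through C8.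

So you have some open questions. What does this one group do to the barrier? How far has each carbon-sulfur bond come at the transition state? What charge sits on the reacting atoms?

The barrier comes first, and a word on the energies belongs here: barriers are counted from the reactant at its lowest located minimum; unless something else is named they are given in electronic energy, in the gas phase, at ωB97M-V/def2-TZVP//B3LYP-D3(BJ)/def2-SVP. In the calculation, going from the oxazol-2-yl member to the methoxycarbonyl member lowers the barrier in electronic energy above the reactant at its lowest located minimum at ωB97M-V/def2-TZVP//B3LYP-D3(BJ)/def2-SVP in the gas phase by 3.1 kcal/mol, from 36.4 kcal/mol to 33.3 kcal/mol.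

Now the transition states, which need a convention of their own: by bond order is meant the Wiberg bond order in the IAO basis, by charge the IAO charge, at B3LYP-D3(BJ)/def2-SVP. Take C2-S6, the bond on the direct neighbour of C1. How far has it come? As computed, the share of its change in bond order that C2-S6 has made at the transition state of the methoxycarbonyl member, 58%, is larger than that at the transition state of the oxazol-2-yl member, 41%. And the bond at the other end of the sulfur, C4-S6? Here the share of its change in bond order that C4-S6 has made at the transition state of the oxazol-2-yl member, 67%, is larger than that at the transition state of the methoxycarbonyl member, 55%.

How do the two bonds compare inside each transition state? C4-S6 is further along than C2-S6 at the transition state of the oxazol-2-yl member, and at the transition state of the methoxycarbonyl member, C2-S6 and C4-S6 are about equally far along. Where on the path does the saddle point stand? The transition state is central in both members.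

What about the atoms that carry these bonds? At the neighbour of C1, the charge on C2 at the transition state of the methoxycarbonyl member, -0.29 e, is more positive than that at the transition state of the oxazol-2-yl member, -0.34 e. At the carbon across the sulfur, the charge on C4 at the transition state of the methoxycarbonyl member, -0.33 e, is more negative than that at the transition state of the oxazol-2-yl member, -0.29 e. At the sulfur itself, the charge on S6 at the transition state of the oxazol-2-yl member, 1.51 e, and that at the transition state of the methoxycarbonyl member, 1.52 e, are about the same.

Where does the step end? The calculation has it that the reaction energy in electronic energy between the separate, relaxed molecules of the two sides at ωB97M-V/def2-TZVP//B3LYP-D3(BJ)/def2-SVP in the gas phase for the methoxycarbonyl member, 17.2 kcal/mol, is lower than that for the oxazol-2-yl member, 18.8 kcal/mol.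

Does the barrier go along with how far C2-S6 has come at the transition state?

In this pair the lower barrier in electronic energy above the reactant at its lowest located minimum at ωB97M-V/def2-TZVP//B3LYP-D3(BJ)/def2-SVP in the gas phase goes with the larger share of its change in bond order that C2-S6 has made at the transition state.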